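Starting from `COc1ccccc1[C@@H:1]1[CH2:7][C:9](=O)[N:5]1C>>COc1ccccc1[CH:1]=[CH2:7].C[N:5]=[C:9]=O`, what has to happen to C7-C9 and C1-N5, and how high is the barrier of this step?

As drawn, from left to right, this step is a [2+2] cycloreversion of a beta-lactam to an alkene and an isocyanate.

C7-C9 and C1-N5 are the two bonds that have to break. Nothing is joined between atoms that were apart: C7-C1 and N5-C9 are single bonds in the ring of the reactant, and each rises to a double bond.

Now take the reactant atom by atom. It holds a four-membered ring of C1, C7, C9 and N5: C1 is bonded to C7, C7 to C9, C9 to N5, and N5 back to C1. The two bonds that break lie opposite each other in this ring, and the two that remain lie opposite each other as well. C9 is the carbonyl carbon of the lactam, with its oxygen doubly bonded, and N5 is the amide nitrogen, which carries a methyl group. C7 is a methylene carbon with two hydrogens and no other substituent. C1 is the one stereocentre of the molecule: it holds one hydrogen and an aryl ring, a benzene ring with a methoxy group on the carbon next to the point of attachment. That aryl ring takes part in none of the bonds that change.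

Two molecules come out of the ring. C1 and C7 end up in the alkene, where C1 has its hydrogen and its aryl ring, C7 has its two hydrogens, and the stereocentre at C1 is gone. N5 and C9 end up in methyl isocyanate, where N5 has its methyl group and C9 bears two double bonds, one to N5 and one to oxygen.

On geometries from B3LYP-D3(BJ)/def2-SVP throughout: electronic energies in the gas phase, with barriers from the reactant at its lowest located minimum.

At B3LYP-D3(BJ)/def2-SVP this step's barrier is 46.9 kcal/mol, at B3LYP-D3(BJ)/def2-TZVP 41.6 kcal/mol: a move by -5.3 kcal/mol.

For that change the class's median is -4.8 kcal/mol over 42 steps computed alike; eight of ten lie between -5.2 kcal/mol and -4.2 kcal/mol; this step lies under the lower end of that span.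

A next step of this class computed alike: its barrier at B3LYP-D3(BJ)/def2-SVP plus the class's median, give or take 0.6 kcal/mol, is what to expect at B3LYP-D3(BJ)/def2-TZVP: it held in eight of ten or more of these steps.

On this step itself 46.9 kcal/mol with the median added gives 42.1 kcal/mol, 0.5 kcal/mol from the 41.6 kcal/mol at B3LYP-D3(BJ)/def2-TZVP: within that allowance. B3LYP-D3(BJ)/def2-TZVP puts this step's barrier too low: on the same geometries ωB97M-V/def2-TZVP gives 51.7 kcal/mol.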